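What would a forecaster think of first on seeing this drawing, `Cc1ccc[n:2]c1.COC(=O)[CH2:3][Cl:5]>>COC(=O)[CH2:3][n+:2]1cccc(C)c1.[Cl-:5]`? The forecaster reasoned that the ester group next to C3 should make that carbon readier to accept the nitrogen than the carbon of a plain primary chloride. As drawn, from left to right, this step is a Menshutkin-type alkylation of an azine at nitrogen by an alkyl halide. Partner A is `Cc1ccc[n:2]c1`, which bears N2, and partner B is `COC(=O)[CH2:3][Cl:5]`, which bears C3 and Cl5. Read the structures with me, the way the forecaster had to. Partner A is a six-membered ring holding one nitrogen, N2, with a methyl group on a ring carbon, and one ring carbon stands between N2 and the carbon bearing that methyl. Partner B is a methyl ester whose methylene carbon, C3, also carries Cl5. Two bonds change: N2-C3 forms and C3-Cl5 breaks.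

What did that suggest about the nitrogen? The forecaster expected the ring methyl to raise the nucleophilic power of N2 slightly. And about the leaving group? The forecaster judged chloride a decent leaving group, so C3-Cl5 should stretch well past its normal length at the saddle point. The forecaster expected N2-C3 to be clearly engaged at the saddle point. How far along the path should that saddle point lie? The forecaster assumed that the surrounding medium would largely offset the separating charge, and that the transition state should sit centrally. What about the height of the climb? The forecaster concluded that the ester and the methyl should ease the barrier from the complex of the two partners.

Now turn to the calculation. How many stages does the path have? The path runs in one stage.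

Take the bond that must break. The optimised structures take you from a C3-Cl5 distance of 1.83 Å at the reactant end of the path to a C3-Cl5 distance of 2.25 Å at the transition state. The forecast of 2.35 Å for C3-Cl5 is 0.10 Å longer than the calculated value and counts as a hit.

Now look at the bond that must form. The saddle point has an N2-C3 distance of 2.14 Å. The forecast of 2.05 Å for N2-C3 is 0.09 Å shorter than the calculated value and counts as a hit. Where does that distance end up? The path finishes with an N2-C3 distance of 1.47 Å at the product end of the path.

How far has each bond come at the saddle point? Bond orders give you a second yardstick. Bond orders are Wiberg bond orders in the IAO basis and charges are IAO charges, at B3LYP-D3(BJ)/ma-def2-SVP (with p functions on hydrogen). On that scale you find an N2-C3 bond order of 0.32 at the transition state and a C3-Cl5 bond order of 0.51. N2-C3 has covered 32% of the way to its product bond order, and C3-Cl5 has covered 47% of the way to its product bond order. On average the two forming and breaking bonds stand at 40% of their change in bond order, and the calculation adds a synchronicity of 0.81 at the transition state. The blind forecast that the transition state would be central does not hold: the saddle point is early.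

Which atoms carry what? You can trace Cl5 from a charge of -0.14 e on Cl5 at the reactant end of the path to a charge of -0.55 e on Cl5 at the transition state. For N2 you can trace a charge of -0.30 e on N2 at the reactant end of the path and a charge of -0.17 e on N2 at the transition state. Counted by partner, partner A has given up 0.31 e of charge at the transition state, and partner B has taken up 0.31 e of charge at the transition state.

Which way does the frontier-orbital pairing run? The gap from the HOMO of partner A to the LUMO of partner B at B3LYP-D3(BJ)/ma-def2-SVP (with p functions on hydrogen), 6.6 eV, is smaller than the gap from the HOMO of partner B to the LUMO of partner A at B3LYP-D3(BJ)/ma-def2-SVP (with p functions on hydrogen), 7.0 eV.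

For the energies you need the convention. What follows is electronic energy at ωB97M-V/def2-TZVP on geometries from B3LYP-D3(BJ)/ma-def2-SVP (with p functions on hydrogen) in a conductor-like polarizable continuum model of acetonitrile wherever nothing else is named, with each barrier counted from the complex of the two partners; the geometries were optimised in that medium too. What does it cost to bend the partners into their saddle-point shapes? The electronic distortion energy of partner A at B3LYP-D3(BJ)/ma-def2-SVP (with p functions on hydrogen) in a conductor-like polarizable continuum model of acetonitrile, 0.4 kcal/mol, is smaller than that of partner B, 21.5 kcal/mol. Against that cost stands an electronic interaction energy of -14.3 kcal/mol between the two distorted partners at the transition state at B3LYP-D3(BJ)/ma-def2-SVP (with p functions on hydrogen) in a conductor-like polarizable continuum model of acetonitrile.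

What does the surrounding continuum do? Going from the gas phase to a conductor-like polarizable continuum model of acetonitrile at B3LYP-D3(BJ)/ma-def2-SVP (with p functions on hydrogen), both on the geometries optimised in a conductor-like polarizable continuum model of acetonitrile, in electronic energy, lowers the barrier, counted from the separated molecules, by 5.5 kcal/mol. Try a second medium: going from the gas phase to a conductor-like polarizable continuum model of dichloromethane at B3LYP-D3(BJ)/ma-def2-SVP (with p functions on hydrogen), both on the geometries optimised in a conductor-like polarizable continuum model of acetonitrile, in electronic energy, lowers the barrier, counted from the separated molecules, by 4.9 kcal/mol. And a third: going from the gas phase to a conductor-like polarizable continuum model of water at B3LYP-D3(BJ)/ma-def2-SVP (with p functions on hydrogen), both on the geometries optimised in a conductor-like polarizable continuum model of acetonitrile, in electronic energy, lowers the barrier, counted from the separated molecules, by 5.6 kcal/mol.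

Where does the path finish in energy? The profile closes with a reaction energy in electronic energy between the minima at the two ends of the path at ωB97M-V/def2-TZVP//B3LYP-D3(BJ)/ma-def2-SVP (with p functions on hydrogen) in a conductor-like polarizable continuum model of acetonitrile that comes to -16.9 kcal/mol.

And how high is the pass? Keeping the structures of the saddle point and of the minima on both sides as B3LYP-D3(BJ)/ma-def2-SVP (with p functions on hydrogen) gave them, the barrier in electronic energy above the complex of the two partners in a conductor-like polarizable continuum model of acetonitrile is 11.3 kcal/mol at B3LYP-D3(BJ)/ma-def2-SVP (with p functions on hydrogen), 13.3 kcal/mol at B3LYP-D3(BJ)/def2-TZVP, 19.0 kcal/mol at M06-2X/def2-TZVP, 15.8 kcal/mol at PBE0-D3(BJ)/def2-TZVP and 18.6 kcal/mol at ωB97M-V/def2-TZVP. The blind forecast of 18.0 kcal/mol for the barrier in electronic energy above the complex of the two partners at ωB97M-V/def2-TZVP//B3LYP-D3(BJ)/ma-def2-SVP (with p functions on hydrogen) in a conductor-like polarizable continuum model of acetonitrile lies 0.6 kcal/mol under the calculated value and counts as a hit.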